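The bonds to be made and broken are read off the drawing `[CH:8]#[CH:9].c1coc([S:7][OH:1])c1>>c1coc([S@@:7]([CH:9]=[CH2:8])=[O:1])c1`: C8-H1 and C9-S7 form and O1-H1 breaks, with H1 passing from O1 to C8 while C9 binds the sulfur. One reactant is ethyne, in which C8 and C9 are joined by a triple bond and each carries a single hydrogen and no other group. The other is a sulfenic acid: the sulfur S7 bears the hydroxyl oxygen O1, which holds H1, and a furan ring. That ring has five atoms, four carbons and one oxygen, and the ring carbon bonded to S7 stands directly next to the ring oxygen. The product is a vinyl sulfoxide. S7-O1 rises to a double bond, S7 now carries a vinyl group through C9, and C8, doubly bonded to C9, is a terminal methylene carbon that has gained H1.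

A card (the numbers of one class's reactions, counted together) of this reaction's class rests on 38 reactions that we have computed ourselves; each is, as drawn, a syn addition of a sulfenic acid to an alkyne over five centres, giving the vinyl sulfoxide; without exception they pair ethyne or a terminal alkyne with methanesulfenic acid or another sulfenic acid; their size: 5 to 9 non-hydrogen atoms in all. The card's reactions differ from one another in the group on the triple bond and the group on the sulfur of a sulfenic acid. At ωB97M-V/def2-TZVP//B3LYP-D3(BJ)/def2-SVP in the gas phase, all energies are electronic; a barrier counts from the separated molecules. The barriers on the card centre on a median of 13.2 kcal/mol and, for eight of ten, stay between 8.6 kcal/mol and 15.7 kcal/mol. As an estimate for a member left out, the median of the others has a mean absolute error of 1.9 kcal/mol; for 61% of the members it lies within two kcal/mol. Left out in its turn, this reaction is given 13.1 kcal/mol. Computed, this reaction's barrier comes to 18.0 kcal/mol. Held against the range that eight in ten of the card's barriers fill, this barrier lies over its upper end. Estimate and calculation lie 4.9 kcal/mol apart, the estimate too low; on the mean the card errs by 1.9 kcal/mol, so this miss is the larger. At the saddle point, C8-H1: between 1.43 Å and 1.59 Å in eight of ten of the card's reactions, 1.46 Å by the card's estimate, 1.43 Å in the calculation; C9-S7: between 2.32 Å and 2.42 Å in eight of ten of the card's reactions, 2.38 Å by the card's estimate, 2.38 Å in the calculation; O1-H1: between 1.08 Å and 1.17 Å in eight of ten of the card's reactions, 1.15 Å by the card's estimate, 1.17 Å in the calculation.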